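`COC(OC)[C:1](=[CH2:3])[CH2:6][S:2][C:4]#[N:5]>>COC(OC)[C:1]([CH2:3][N:5]=[C:4]=[S:2])=[CH2:6]`

`O=C[C:1](=[CH2:3])[CH2:6][S:2][C:4]#[N:5]>>O=C[C:1]([CH2:3][N:5]=[C:4]=[S:2])=[CH2:6]`

The two reactions drawn here belong to one class: read from left to right, each is a [3,3]-sigmatropic rearrangement of an allylic cyanate or thiocyanate to an isocyanate or isothiocyanate.

The dimethoxymethyl member and the formyl member share one reacting skeleton: an allylic thiocyanate in which the terminal methylene C3 is double-bonded to C1, C1 is joined by a single bond to the methylene C6, C6 carries the sulfur S2, and S2 carries the cyano carbon C4, triply bonded to N5. In both reactions N5-C3 forms and S2-C6 breaks, and at the transition state the reacting atoms form a ring of six atoms. The bonds between these atoms are redrawn as well: C1-C3 drops to a single bond, C6-C1 rises to a double bond, C4-S2 rises to a double bond, and N5-C4 drops to a double bond. The one change is the group on C1. In the dimethoxymethyl member C1 bears a carbon with two methoxy groups and a hydrogen; in the formyl member it bears a formyl carbon, double-bonded to oxygen. C1 itself neither gains nor loses a bond in the drawing, and it stands next to both C3 and C6, the carbons at which bonds form and break. The products are allylic isothiocyanates, each with its group still on C1, with C3 now bound to N5.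

The zero of both barriers is the reactant at its lowest located minimum; at 1.0 kcal/mol or less a gap counts as too close to call; both kinds of energy are computed on one set of geometries, optimised at B3LYP-D3(BJ)/def2-SVP, with the harmonic frequencies from there; the level and the medium stay the same throughout: B3LYP-D3(BJ)/def2-SVP, in the gas phase; a zero-point-corrected energy holds the electronic energy and the zero-point energy of the harmonic vibrations. In electronic energy the calculation gives 18.7 kcal/mol for the dimethoxymethyl member and 20.1 kcal/mol for the formyl member: the two lie 1.4 kcal/mol apart, and the dimethoxymethyl member has the lower barrier. For the dimethoxymethyl member the barrier in the zero-point-corrected energy is 18.2 kcal/mol, for the formyl member it is 19.7 kcal/mol; the dimethoxymethyl member's is the lower by 1.5 kcal/mol. The dimethoxymethyl member's barrier moves by -0.5 kcal/mol from electronic energy to the zero-point-corrected energy, the formyl member's by -0.4 kcal/mol: the gap (the formyl member's barrier less the dimethoxymethyl member's) goes from +1.4 kcal/mol to +1.5 kcal/mol and so moves by 0.1 kcal/mol. Across 209 counted pairs of 152 reactions in this class, 1.0 kcal/mol is the median size of a barrier's move and 0.2 kcal/mol that of a gap's; eight of ten gaps move by 0.3 kcal/mol or less; counted over the 143 pairs whose gap is called in electronic energy: the same order in the zero-point-corrected energy in 140, the other order in none, too close to call in 3; this pair is one of those counted. When a further pair of the class is taken up, the gap in the zero-point-corrected energy is estimated as the gap in electronic energy, plus or minus 0.3 kcal/mol in eight cases of ten; a single barrier is another matter: its median move, 1.0 kcal/mol, is at least twice the gap's, 0.2 kcal/mol; the 0.3 kcal/mol comes from the spread of the gaps' moves and says nothing of the error of the harmonic treatment. With 0.1 kcal/mol, the move of this pair's gap lies within the allowance of 0.3 kcal/mol; the order of the two holds, with the dimethoxymethyl member the lower in electronic energy as in the zero-point-corrected energy.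

How often such an estimate holds was counted on some computed cases of the class; for further cases it may hold less often.

Outside that comparison, on the same geometries, the more reliable ωB97M-V/def2-TZVP gives electronic barriers of 26.9 kcal/mol for the dimethoxymethyl member and 27.9 kcal/mol for the formyl member.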